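Let us begin with what the forecaster had on the board: the structures, the bonds that change, the level and the medium, and none of the calculation's numbers. Here is the step as drawn: `C[C:2]1=[C:9](c2ccncc2)[C:10](=[O:7])[C:5](=[O:4])[O:8]1>>C[C:2]([C:9](c1ccncc1)=[C:10]=[O:7])=[O:8].[C-:5]#[O+:4]`. As drawn, from left to right, this step is a loss of carbon monoxide from a furan-2,3-dione to an alpha-oxoketene.

Let us read the drawing together. The ring has five atoms: C2, C9, C10, C5 and O8. C2 carries the methyl group, C9 the pyridyl ring, C10 the oxygen O7 and C5 the oxygen O4. Two bonds break, O8-C5 and C5-C10, and C5 leaves with O4 as carbon monoxide, `[C-]#[O+]`. The other product is `C[C:2](=[O:8])[C:9](=[C:10]=[O:7])c1ccncc1`; there O8 is a carbonyl oxygen on C2 and C10 is the ketene carbon.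

The forecaster reasoned that the ester-type bond O8-C5 would be the weaker of the two. It argued that O8 could push electron density toward C2 as that carbon became a ketone carbon. It expected O8-C5 to stretch further than C5-C10 at the transition state, and it guessed a length for each. The forecaster reasoned that the ring would gain from shedding its adjacent carbonyl pair, so the transition state should be central, midway along the path. It also guessed a barrier for the step.

Now to the saddle point. The calculation locates it with a single imaginary frequency of 194i cm-1, and the path has a single stage. Take the carbon-oxygen bond: the optimised structures have O8-C5 at 1.39 Å at the reactant end of the path, then O8-C5 at 2.12 Å at the transition state. The forecast of 1.98 Å for O8-C5 came out 0.14 Å too short, which counts as a hit. The carbon-carbon bond shows C5-C10 at 1.55 Å at the reactant end of the path, then C5-C10 at 2.14 Å at the transition state. The forecast of 1.75 Å for C5-C10 came out 0.39 Å too short.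

How far have the bonds come? By bond order is meant the Wiberg bond order in the IAO basis, by charge the IAO charge, at B3LYP-D3(BJ)/def2-SVP. The bond order of O8-C5 at the transition state, 0.21, is smaller than that of C5-C10, 0.31. Around the old ring the saddle point has an O8-C2 bond order of 1.64 at the transition state, a C9-C2 bond order of 1.15 and a C10-C9 bond order of 1.43. The two carbonyl groups have a C5-O4 bond order of 2.41 and a C10-O7 bond order of 1.98. The leaving carbon carries a charge of 0.47 e on C5 at the reactant end of the path, then a charge of 0.25 e on C5 at the transition state. Its ring neighbour carries a charge of 0.30 e on C10 at the reactant end of the path, then a charge of 0.43 e on C10 at the transition state. The imaginary mode spreads over both breaking bonds: of the stretching of the two breaking bonds in the imaginary mode, O8-C5 makes up 38%. O8-C5 stands at 79% of its change in bond order at the transition state, and C5-C10 stands at 65% of its change in bond order. On average the two breaking bonds stand at 72% of their change in bond order. The blind forecast that the transition state would be central does not hold: the transition state is late.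

Now the energy. Unless something else is named, an energy here is an electronic energy at ωB97M-V/def2-TZVP on geometries from B3LYP-D3(BJ)/def2-SVP in the gas phase, and a barrier is counted from the reactant at its lowest located minimum. The overall step comes with a 16.9 kcal/mol reaction energy in electronic energy between the separate, relaxed molecules of the two sides at ωB97M-V/def2-TZVP//B3LYP-D3(BJ)/def2-SVP in the gas phase. And how high is the climb to the saddle point? In the calculation, on the geometries optimised at B3LYP-D3(BJ)/def2-SVP, the saddle point's and those of the minima on both sides, the barrier in electronic energy above the reactant at its lowest located minimum in the gas phase comes to 32.5 kcal/mol at B3LYP-D3(BJ)/def2-SVP, 32.3 kcal/mol at M06-2X/def2-TZVP, 32.3 kcal/mol at ωB97X-D/6-311+G(d,p), 37.2 kcal/mol at ωB97X-D/def2-SVP and 31.1 kcal/mol at ωB97M-V/def2-TZVP. The blind forecast of 31.0 kcal/mol for the barrier in electronic energy above the reactant at its lowest located minimum at ωB97M-V/def2-TZVP//B3LYP-D3(BJ)/def2-SVP in the gas phase came out 0.1 kcal/mol too low, which counts as a hit.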